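`[CH2:4]=[N+:6]=[N-:1].C/[CH:7]=[CH:9]/C>>C[C@H:7]1[CH2:4][N:6]=[N:1][C@@H:9]1C`

`[CH2:4]=[N+:6]=[N-:1].C/[CH:7]=[CH:9]/Sc1ccccc1>>C[C@H:7]1[CH2:4][N:6]=[N:1][C@@H:9]1Sc1ccccc1`

As drawn, from left to right, either reaction is a 1,3-dipolar cycloaddition of a diazo compound to an alkene.

The single change between the two structures lies on C9: the methyl member has a methyl group there, and the phenylthio member has a phenylthio group, whose sulfur atom is bonded to C9 and to a phenyl ring. Both members share the rest of the drawing. One partner is diazomethane, a chain of three atoms in which the methylene carbon C4 is double-bonded to N6 and N6 is double-bonded to N1, with a formal positive charge on N6 and a formal negative charge on N1. The other partner is an alkene with its double bond between C7 and C9, and C7 carries a methyl group. In both reactions two new bonds form, C4-C7 and N1-C9, while C4-N6 and C7-C9 each drop to a single bond. No two bonded atoms are separated. The varied group thus sits directly on a reacting atom, the one that receives the new bond to N1. Each product is an uncharged five-membered ring of C4, N6, N1, C9 and C7, with a double bond between N6 and N1.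

Which barrier is the lower is said only for gaps over 1.0 kcal/mol; the energies at both levels rest on the geometries optimised at B3LYP-D3(BJ)/def2-SVP; the zero of both barriers is the separated molecules; every barrier below is an electronic energy in the gas phase. At B3LYP/def2-SVP the calculation gives 21.7 kcal/mol for the methyl member and 21.6 kcal/mol for the phenylthio member; the gap, 0.1 kcal/mol, is too close to call. The methyl member comes to a barrier of 15.4 kcal/mol at B3LYP-D3(BJ)/def2-SVP, the phenylthio member to one of 14.3 kcal/mol; between the two lies a gap of 1.1 kcal/mol, the phenylthio member being the lower. The barriers move by -6.3 kcal/mol for the methyl member and by -7.3 kcal/mol for the phenylthio member between B3LYP/def2-SVP and B3LYP-D3(BJ)/def2-SVP; taken as the phenylthio member's barrier less the methyl member's, the gap is -0.1 kcal/mol at B3LYP/def2-SVP and -1.1 kcal/mol at B3LYP-D3(BJ)/def2-SVP, a move of 1.0 kcal/mol. Across 122 counted pairs of 139 reactions in this class, the sizes of the moves have these medians: 7.0 kcal/mol for a barrier, 0.5 kcal/mol for a gap; for eight of ten gaps the move is 1.1 kcal/mol or less; the order that is called at B3LYP/def2-SVP, in 102 pairs, stands at B3LYP-D3(BJ)/def2-SVP in 97, is turned round in none and is too close to call in 5; this pair is one of those counted. If a further pair of this class is in question, the gap at B3LYP/def2-SVP stands for the gap at B3LYP-D3(BJ)/def2-SVP, give or take 1.1 kcal/mol in eight cases of ten; against a gap's 0.5 kcal/mol, a barrier's own median move is 7.0 kcal/mol: twice as much or more; what is counted is how the change of level carries through a pair, not the error of either level. This pair's own move of the gap, 1.0 kcal/mol, lies within the 1.1 kcal/mol of eight in ten; too close to call at B3LYP/def2-SVP, the pair's order is called at B3LYP-D3(BJ)/def2-SVP: the phenylthio member has the lower barrier.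

How often such an estimate holds was counted on some computed cases of the class; for further cases it may hold less often.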